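`O=C/[CH:1]=[CH:2]/[CH:9]=[CH:3]/COC[CH:7]=[CH2:4]`

Notes on the formyl ether, structures first. The formyl group sits on C1, at one end of the conjugated chain C1, C2, C9, C3. From C3 a three-atom tether, carbon, oxygen, carbon, runs to C7. C7 and C4 make up a terminal alkene, with C4 as its methylene end.

As drawn: `O=C/[CH:1]=[CH:2]/[CH:9]=[CH:3]/COC[CH:7]=[CH2:4]>>O=C[C@@H:1]1[CH2:4][C@@H:7]2COC[C@@H:3]2[CH:9]=[CH:2]1`

As drawn, from left to right, this step is an intramolecular Diels-Alder reaction.

C1-C4 and C3-C7 form. C9-C2 rises to a double bond. C2-C1, C3-C9 and C7-C4 each drop to a single bond. The product is a six-membered carbocycle fused to a five-membered ring that holds the ether oxygen.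

The forecaster reasoned that the aldehyde makes the diene electron-poor. It reasoned that the plain alkene offers no complementary donor, so little charge-transfer stabilization should be available. The short tether should also cost something as the diene is forced into its s-cis form. The forecaster concluded that the barrier should sit somewhat above a typical activated intermolecular case. For the overall energy, the forecaster reasoned that two pi bonds becoming two sigma bonds should make the reaction run strongly downhill. It expected the lost conjugation of the formyl group with the diene and the cost of the cis-fused bicycle to take some of that back.

From here on, the setting, unless another is named: electronic energy, ωB97M-V/def2-TZVP//B3LYP-D3(BJ)/def2-SVP, the gas phase, with a barrier measured from the reactant at its lowest located minimum. The saddle point is cis and s-trans: the ring fusion is cis, and the oxygen of the carbonyl group on C1 lies on the side of its bond to C1 away from the double bond C2-C1.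

The calculation gives a barrier of 25.9 kcal/mol at ωB97M-V/def2-TZVP//B3LYP-D3(BJ)/def2-SVP in the gas phase, in electronic energy, above the reactant at its lowest located minimum. The blind forecast of 25.0 kcal/mol for the barrier in electronic energy above the reactant at its lowest located minimum at ωB97M-V/def2-TZVP//B3LYP-D3(BJ)/def2-SVP in the gas phase came out 0.9 kcal/mol too low, which counts as a hit.

Zero-point energy is the energy that a molecule's vibrations keep even in their lowest state. Counting it gives a barrier of 26.9 kcal/mol at ωB97M-V/def2-TZVP//B3LYP-D3(BJ)/def2-SVP in the gas phase, in electronic energy with zero-point energy, above the reactant at its lowest located minimum.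

Enthalpy comes next, with a barrier of 25.5 kcal/mol at ωB97M-V/def2-TZVP//B3LYP-D3(BJ)/def2-SVP in the gas phase, in enthalpy, above the reactant at its lowest located minimum. At the geometry level, going from electronic energy to enthalpy at B3LYP-D3(BJ)/def2-SVP in the gas phase moves the barrier, counted from the reactant at its lowest located minimum, by 0.4 kcal/mol: the two values count as about the same.

Free energy brings a barrier of 30.1 kcal/mol at ωB97M-V/def2-TZVP//B3LYP-D3(BJ)/def2-SVP in the gas phase, in free energy (harmonic, 1 atm), above the reactant at its lowest located minimum. On the same footing, going from electronic energy to free energy (harmonic, 1 atm) at B3LYP-D3(BJ)/def2-SVP in the gas phase raises the barrier, counted from the reactant at its lowest located minimum, by 4.2 kcal/mol.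

Treating the low modes differently gives a barrier of 29.0 kcal/mol at ωB97M-V/def2-TZVP//B3LYP-D3(BJ)/def2-SVP in the gas phase, in free energy (low modes after Grimme, 1 atm), above the reactant at its lowest located minimum. Here too, going from electronic energy to free energy (low modes after Grimme, 1 atm) at B3LYP-D3(BJ)/def2-SVP in the gas phase raises the barrier, counted from the reactant at its lowest located minimum, by 3.1 kcal/mol.

Now the standard state. The harmonic treatment comes with a barrier of 30.1 kcal/mol at ωB97M-V/def2-TZVP//B3LYP-D3(BJ)/def2-SVP in the gas phase, in free energy (harmonic, 1 M), above the reactant at its lowest located minimum. The low-mode treatment comes with a barrier of 29.0 kcal/mol at ωB97M-V/def2-TZVP//B3LYP-D3(BJ)/def2-SVP in the gas phase, in free energy (low modes after Grimme, 1 M), above the reactant at its lowest located minimum.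

Where does the count start? The reactant end of the path is a starting point of its own, with a barrier of 21.9 kcal/mol at ωB97M-V/def2-TZVP//B3LYP-D3(BJ)/def2-SVP in the gas phase, in electronic energy, above the minimum at the reactant end of the path.

Now where the step leads. The path ends with a -38.7 kcal/mol reaction energy at ωB97M-V/def2-TZVP//B3LYP-D3(BJ)/def2-SVP in the gas phase, in electronic energy, between the minima at the two ends of the path. The geometry level has a -33.4 kcal/mol reaction energy at B3LYP-D3(BJ)/def2-SVP in the gas phase, in electronic energy, between the minima at the two ends of the path. The step carries a -35.0 kcal/mol reaction energy at ωB97M-V/def2-TZVP//B3LYP-D3(BJ)/def2-SVP in the gas phase, in electronic energy, between the reactant and the product, each at its lowest located minimum. The blind forecast of -30.0 kcal/mol for the reaction energy in electronic energy between the reactant and the product, each at its lowest located minimum at ωB97M-V/def2-TZVP//B3LYP-D3(BJ)/def2-SVP in the gas phase came out 5.0 kcal/mol too high.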